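Put yourself where the forecaster stood. It could see the structures, the bonds that change and the level asked about. Hidden from it was every number of the calculation. You start from the same place, so here is the step as drawn: `FC(F)(F)[C@@H:3]([C@H:4](F)[CH:2]=[CH2:6])[CH:5]=[CH2:8]>>FC(F)(F)/[CH:3]=[CH:5]/[CH2:8][CH2:6]/[CH:2]=[CH:4]\F`.

As drawn, from left to right, this step is a Cope rearrangement.

Read the left side first. C3 carries the trifluoromethyl group and a double bond between C5 and C8. C4, its neighbour, carries a fluorine and a double bond between C2 and C6. Now read the right side. C6-C8 forms and C4-C3 breaks. C2-C4 and C3-C5 rise to double bonds, while C6-C2 and C5-C8 drop to single bonds. At the saddle point the reacting atoms form a ring of six atoms, and the shape here is the boat: those six atoms lie roughly as in the boat form of cyclohexane, not as in its chair form.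

What could you say from that alone? The forecaster reasoned that the boat would cost extra, since C2 and C5 would be brought face to face with their orbitals interacting unfavorably. It argued that the trifluoromethyl group and the fluorine would repel each other. It reasoned that breaking C4-C3 would relieve that repulsion and lower the barrier somewhat. The forecaster thought that both groups would stabilize partial radical character at C3 and C4, but was probably mistaken about the trifluoromethyl group, which does not usually stabilize an adjacent radical. It expected a transition state stretched in the breaking direction, with C6-C8 shorter but still long. The forecaster mistakenly took both alkenes of the product to be conjugation-stabilized, though they are isolated from each other and C3-C5 lies between saturated carbons, and argued from this that the step would be exothermic, which should pull the transition state toward the reactant side. It reasoned that the boat should keep it roughly midway. The forecaster concluded that the transition state would be central. It guessed a barrier and a length for each of C6-C8 and C4-C3.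

Now to the calculation, and to energies: what follows is electronic energy at ωB97M-V/def2-TZVP on geometries from B3LYP-D3(BJ)/def2-SVP in the gas phase, with each barrier counted from the reactant at its lowest located minimum, wherever nothing else is named. Start with the two ends of the step, where the calculation gives a -1.5 kcal/mol reaction energy in electronic energy between the reactant and the product, each at its lowest located minimum at ωB97M-V/def2-TZVP//B3LYP-D3(BJ)/def2-SVP in the gas phase.

How high is the pass between those two ends? One set of structures, the saddle point and the minima on both sides as optimised at B3LYP-D3(BJ)/def2-SVP, gives a barrier in electronic energy above the reactant at its lowest located minimum in the gas phase of 37.3 kcal/mol at B3LYP-D3(BJ)/def2-SVP, 43.3 kcal/mol at M06-2X/6-31G(d), 39.9 kcal/mol at PBE0-D3(BJ)/def2-SVP, 44.2 kcal/mol at ωB97X-D/6-311+G(d,p) and 44.9 kcal/mol at ωB97M-V/def2-TZVP. The blind forecast of 38.0 kcal/mol for the barrier in electronic energy above the reactant at its lowest located minimum at ωB97M-V/def2-TZVP//B3LYP-D3(BJ)/def2-SVP in the gas phase came out 6.9 kcal/mol too low.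

What of a medium around the molecule? Going from the gas phase to the SMD (solvation model based on density) continuum model of acetonitrile at B3LYP-D3(BJ)/def2-SVP, in electronic energy, moves the barrier, counted from the reactant at its lowest located minimum, by 0.1 kcal/mol: the two values count as about the same. Going from the gas phase to the SMD (solvation model based on density) continuum model of toluene at B3LYP-D3(BJ)/def2-SVP, in electronic energy, moves the barrier, counted from the reactant at its lowest located minimum, by 0.4 kcal/mol: the two values count as about the same.

Go next to the saddle point itself. The optimised structure has a single imaginary frequency of 479i cm-1, and the path has a single stage. Which bonds carry that motion? C6-C8 makes up 54% of the stretching of the two forming and breaking bonds in the imaginary mode, and C4-C3 makes up 46% of the stretching of the two forming and breaking bonds in the imaginary mode.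

Take the bond that forms. The path runs to C6-C8 measuring 1.54 Å at the product end of the path, and at the saddle point you find C6-C8 measuring 2.28 Å at the transition state. The forecast of 2.10 Å for C6-C8 came out 0.18 Å too short.

Turn to the bond that breaks. The path starts from C4-C3 measuring 1.55 Å at the reactant end of the path, and the saddle point has C4-C3 measuring 2.23 Å at the transition state. The forecast of 2.25 Å for C4-C3 came out 0.02 Å too long, which counts as a hit. Set the two side by side: C6-C8 at the transition state, 2.28 Å, is longer than C4-C3, 2.23 Å.

One convention for what comes next: bond orders are Wiberg bond orders in the IAO basis and charges are IAO charges, at B3LYP-D3(BJ)/def2-SVP. Follow C3 along the path, and you meet C3 with a charge of -0.16 e at the reactant end of the path, then C3 with a charge of -0.21 e at the transition state. Follow its partner C4 in the same way: C4 with a charge of 0.19 e at the reactant end of the path, then C4 with a charge of 0.17 e at the transition state.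

What do the bonds themselves look like at the saddle point? The two that change most in the drawing stand at a C6-C8 bond order of 0.35 and a C4-C3 bond order of 0.36. On the side of the new double bonds you read a C2-C4 bond order of 1.42 and a C3-C5 bond order of 1.42. On the side of the old double bonds you read a C6-C2 bond order of 1.49 and a C5-C8 bond order of 1.51.

How far along is each bond, then? C6-C8 has made 36% of its change in bond order, and C4-C3 has made 62% of its change in bond order. At the transition state, C6-C8 is less advanced than C4-C3. On average the two forming and breaking bonds stand at 49% of their change in bond order at the transition state. The blind forecast that the transition state would be central holds: this is a central transition state.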